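Take the forecaster's place for a moment. It saw the structures, the bonds that change, the level and the medium, and it saw no number of the calculation. You have the same drawing in front of you: `CC(=O)[C@@:7]1([O:6][C:3](C)=[O:5])CCCC[CH2:4]1>>C[C:3]([OH:5])=[O:6].CC(=O)[C:7]1=[CH:4]CCCC1`

The step drawn here, read from left to right, is an ester pyrolysis (syn elimination of an acid from a carboxylic or carbonic ester).

Read the left side with care. C7 sits in a six-membered carbon ring and carries an acetyl group and the ester oxygen O6. C4 is its neighbour in the ring and carries H4. O6 and the carbonyl oxygen O5 are both bonded to C3. Which bonds must change? H4-O5 forms, H4-C4 breaks and C7-O6 breaks. C4-C7 rises to a double bond, O6-C3 rises to a double bond, and C3-O5 drops to a single bond.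

What would you reason from there? The forecaster pictured one concerted cyclic transfer of H4 from C4 to O5 during the loss of the acetate from C7. It reasoned that a tertiary C7 should lose its ester oxygen more readily than a secondary carbon. It expected positive charge on C7 to be spread over the ring carbons. It thought the acetyl group should work against that charge. It argued that the new double bond should gain some stabilisation from conjugation with the ketone carbonyl. The forecaster concluded that the barrier should lie a little below that of a simple secondary acetate. For the geometry, it expected a well stretched C7-O6. H4 should sit about midway between C4 and O5. It concluded that the transition state should be central.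

How high is the climb? Energies are given in free energy (harmonic, 1 M) at ωB97M-V/def2-TZVP//B3LYP-D3(BJ)/def2-SVP in the gas phase, unless something else is named, and a barrier is counted from the minimum at the reactant end of the path. For this step the calculation finds a barrier of 38.8 kcal/mol in free energy (harmonic, 1 M) above the minimum at the reactant end of the path at ωB97M-V/def2-TZVP//B3LYP-D3(BJ)/def2-SVP in the gas phase. The blind forecast of 42.0 kcal/mol for the barrier in free energy (harmonic, 1 M) above the minimum at the reactant end of the path at ωB97M-V/def2-TZVP//B3LYP-D3(BJ)/def2-SVP in the gas phase lies 3.2 kcal/mol over the calculated value.

What about the two ends of the path? Here the calculation reports a reaction energy in free energy (harmonic, 1 M) between the minima at the two ends of the path at ωB97M-V/def2-TZVP//B3LYP-D3(BJ)/def2-SVP in the gas phase that comes to 2.3 kcal/mol.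

Now open up the saddle point. What has happened to the bond to the ester oxygen? The optimised structures have a C7-O6 distance of 1.46 Å at the reactant end of the path and a C7-O6 distance of 2.13 Å at the transition state. The forecast of 2.05 Å for C7-O6 is 0.08 Å shorter than the calculated value and counts as a hit.

Turn to the hydrogen in flight. On the carbon side you read an H4-C4 distance of 1.10 Å at the reactant end of the path and an H4-C4 distance of 1.25 Å at the transition state. On the oxygen side the path offers an H4-O5 distance of 0.97 Å at the product end of the path and an H4-O5 distance of 1.39 Å at the transition state. The forecast of 1.25 Å for H4-O5 is 0.14 Å shorter than the calculated value. The reacting atoms form a ring of six atoms, and the calculation has an angle H4-C4-C7-O6 of -1° at the transition state.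

How far has each bond come? Bond orders are Wiberg bond orders in the IAO basis and charges are IAO charges, at B3LYP-D3(BJ)/def2-SVP. On O6 you find -0.36 e on O6 at the reactant end of the path and -0.52 e on O6 at the transition state. On H4 the calculation has 0.14 e on H4 at the reactant end of the path and 0.26 e on H4 at the transition state. The bonds that form or break show C7-O6 with a bond order of 0.26, H4-C4 with a bond order of 0.53 and H4-O5 with a bond order of 0.29. The heavy-atom frame carries C4-C7 with a bond order of 1.30, O6-C3 with a bond order of 1.42 and C3-O5 with a bond order of 1.44. C7-O6 stands at 71% of its change in bond order, and H4-C4 stands at 44% of its change in bond order. H4-O5 stands at 35% of its change in bond order. The path has a single stage. The three forming and breaking bonds have made 50% of their change in bond order on average at the transition state. The blind forecast that the transition state would be central holds: the transition state is central.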